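`C[C:2]1=[C:9](c2cccc(C#N)c2)[CH2:8]C[CH2:5]1`

Trust nothing but the drawing to begin with. The ring has five members, and its double bond joins C2 and C9. C2 carries a methyl group. C9 carries an aryl ring with a cyano group on it. Next to C2 stands C5, which bears H5, and next to C9 stands C8, which bears H8. A ring methylene group links C5 and C8. The reaction as drawn is `C[C:2]1=[C:9](c2cccc(C#N)c2)[CH2:8]C[CH2:5]1>>C[C:2]1=[CH:5]C[CH:8]=[C:9]1c1cccc(C#N)c1.[H][H]`. The step drawn here, read from left to right, is a loss of dihydrogen from a five-membered ring (a 1,4-elimination across the ring). The drawing settles which bonds are lost and gained: H8-C8 and C5-H5 break, and H8-H5 forms. C8-C9 and C2-C5 each rise to a double bond, and C9-C2 drops to a single bond.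

What might one make of this with no calculation at hand? The forecaster expected the cost of breaking H8-C8 and C5-H5 to dominate the barrier. It thought neither the methyl group nor the aryl ring could offer much help. The transition state should lie late, resembling the diene plus a nearly formed hydrogen molecule. The forecaster reasoned that the step would be a single concerted event, so the path should run in one stage. C5-H5 should loosen before H8-H5 develops, since the two hydrogens would have to leave their carbons before they could approach each other.

Those are claims, and claims need testing. From here on, energies are given in electronic energy at B3LYP-D3(BJ)/def2-SVP in the gas phase and a barrier is counted from the minimum at the reactant end of the path, unless something else is named. For the bonds, by bond order is meant the Wiberg bond order in the IAO basis.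

What do H8-H5, H8-C8 and C5-H5 measure on the way up? The point at 25% of the stretch of the path in which the bonds change has an electronic energy at B3LYP-D3(BJ)/def2-SVP in the gas phase of 53.7 kcal/mol above the minimum at the reactant end of the path, with 1.22 Å for H8-H5 (bond order 0.21), 1.40 Å for H8-C8 (0.67), 1.41 Å for C5-H5 (0.66).

Where does the transition state lie? The transition state is reached at 41% of the stretch of the path in which the bonds change. The blind forecast that the transition state would be late does not hold: early or late is judged here by the bond orders: on average the three forming and breaking bonds have come 55% of their way at the transition state (early under 40%, late over 60%), which makes it central; the place on the way, in per cent of the stretch, is a second measure.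

How high is the top? The calculation gives a barrier of 64.8 kcal/mol in electronic energy above the minimum at the reactant end of the path at ωB97M-V/def2-TZVP//B3LYP-D3(BJ)/def2-SVP in the gas phase. The path's own energies give a barrier of 61.1 kcal/mol in electronic energy above the minimum at the reactant end of the path at B3LYP-D3(BJ)/def2-SVP in the gas phase. The blind forecast of 60.0 kcal/mol for the barrier in electronic energy above the minimum at the reactant end of the path at B3LYP-D3(BJ)/def2-SVP in the gas phase came out 1.1 kcal/mol too low, which counts as a hit.

Do C5-H5 and H8-C8 really change as a pair? Along the path C5-H5 and H8-C8 change together. Next the pair C5-H5 and H8-H5: the blind forecast that C5-H5 would change before H8-H5 along the path has the numbers leaning in its favour: the bond orders put C5-H5 ahead, though not by enough on every measure for a firm call. For the shape of the path, the forecast that the path would run in one stage holds: the path runs in one stage.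

Past the top, what has become of H8-H5, H8-C8 and C5-H5? The point at 74% of the stretch of the path in which the bonds change has an electronic energy at B3LYP-D3(BJ)/def2-SVP in the gas phase of 52.0 kcal/mol above the minimum at the reactant end of the path, with 0.79 Å for H8-H5 (bond order 0.85), 1.91 Å for H8-C8 (0.10), 1.93 Å for C5-H5 (0.10). The path goes on beyond the point at 74% of that stretch: the energy there is still 19.7 kcal/mol above the minimum at the product end of the path. The step has a reaction energy that comes to 32.3 kcal/mol in electronic energy between the minima at the two ends of the path at B3LYP-D3(BJ)/def2-SVP in the gas phase.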